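Two bonds have to break in `N#CC[C@:5]1([F:1])[N:7]=[N:4]1>>N#CC[C:5][F:1].[N:7]#[N:4]`: C5-N7 and C5-N4. No bond is drawn as forming between atoms that were apart.

As drawn, from left to right, this step is a loss of dinitrogen from a diazirine to a carbene.

The reactant is a three-membered ring. Its ring atoms are one carbon and two nitrogens, and the nitrogens share a double bond. The ring carbon C5 also carries F1 and a methylene carbon, and that methylene carbon bears the cyano group. C5 therefore has four bonds in the reactant. Both of its ring bonds go in this step. N7 and N4 leave as one molecule, and N7-N4 rises to a triple bond. C5 stays with F1 and the methylene carbon, so it ends with two bonds only. No bond of the cyano group is drawn as changing. One reactant gives two products.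

How high does the saddle point between these two ends lie above the ring? What happens to that height when the same structures receive their energies from other methods? Does a continuum placed around the structures move it? And where do the products lie against the reactant? The barrier of one saddle point can be quoted as several numbers, all correct, so each number needs its zero, its kind of energy, its method and its surroundings.

The convention for this step comes next: unless something else is named, barriers are counted from the reactant at its lowest located minimum and given in electronic energy, in the gas phase, at ωB97M-V/def2-TZVP//B3LYP-D3(BJ)/def2-SVP. The climb out of the ring comes to a 36.7 kcal/mol barrier at ωB97M-V/def2-TZVP//B3LYP-D3(BJ)/def2-SVP in the gas phase, in electronic energy, above the reactant at its lowest located minimum.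

Now the structures stay as they are, and only the method that assigns their energies is exchanged. With the saddle point and the minima on both sides kept as optimised at B3LYP-D3(BJ)/def2-SVP, the barrier in electronic energy above the reactant at its lowest located minimum in the gas phase comes to 36.3 kcal/mol at B3LYP-D3(BJ)/def2-SVP, 33.9 kcal/mol at B3LYP-D3(BJ)/6-31G(d), 42.7 kcal/mol at ωB97X-D/def2-SVP and 36.7 kcal/mol at ωB97M-V/def2-TZVP. Two of these values can also be read as shifts. With B3LYP-D3(BJ)/def2-SVP as the reference, B3LYP-D3(BJ)/6-31G(d)//B3LYP-D3(BJ)/def2-SVP gives a barrier, counted from the reactant at its lowest located minimum, that is 2.4 kcal/mol lower, in electronic energy in the gas phase. The second shift has the opposite sign: with B3LYP-D3(BJ)/def2-SVP as the reference, ωB97X-D/def2-SVP//B3LYP-D3(BJ)/def2-SVP gives a barrier, counted from the reactant at its lowest located minimum, that is 6.4 kcal/mol higher, in electronic energy in the gas phase.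

The last variation places a continuum around the structures, with two models and two solvents. For the first solvent, the barrier, counted from the reactant at its lowest located minimum, moves by 0.7 kcal/mol on the way from the gas phase into a conductor-like polarizable continuum model of acetonitrile, at B3LYP-D3(BJ)/def2-SVP, in electronic energy: the two values count as about the same; the barrier, counted from the reactant at its lowest located minimum, rises by 1.7 kcal/mol on the way from the gas phase into the SMD (solvation model based on density) continuum model of acetonitrile, at B3LYP-D3(BJ)/def2-SVP, in electronic energy. For the second solvent, the barrier, counted from the reactant at its lowest located minimum, moves by 0.4 kcal/mol on the way from the gas phase into a conductor-like polarizable continuum model of toluene, at B3LYP-D3(BJ)/def2-SVP, in electronic energy: the two values count as about the same; the barrier, counted from the reactant at its lowest located minimum, moves by 1.0 kcal/mol on the way from the gas phase into the SMD (solvation model based on density) continuum model of toluene, at B3LYP-D3(BJ)/def2-SVP, in electronic energy: the two values count as about the same.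

There remains the place where the step leads, the two products. The step has a reaction energy of 11.0 kcal/mol at B3LYP-D3(BJ)/def2-SVP in the gas phase, in electronic energy, between the minima at the two ends of the path. The calculation finds a reaction energy of 5.4 kcal/mol at ωB97M-V/def2-TZVP//B3LYP-D3(BJ)/def2-SVP in the gas phase, in electronic energy, between the minima at the two ends of the path.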